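`FC(F)[C:7]1=[CH:1][C:10](=[O:2])[C:4](=[O:3])[O:9]1>>FC(F)[C:7]([CH:1]=[C:10]=[O:2])=[O:9].[C-:4]#[O+:3]`

`COC(OC)[C:7]1=[CH:1][C:10](=[O:2])[C:4](=[O:3])[O:9]1>>COC(OC)[C:7]([CH:1]=[C:10]=[O:2])=[O:9].[C-:4]#[O+:3]`

The pair shown is made of two reactions of a single class: each time, from left to right as drawn, a loss of carbon monoxide from a furan-2,3-dione to an alpha-oxoketene.

One thing differs between the two drawings: the difluoromethyl member carries a difluoromethyl group on C7, and the dimethoxymethyl member carries a dimethoxymethyl group on that same carbon. The left-hand side of each reaction is one molecule, a five-membered ring of four carbons and one oxygen. In that ring, C7 is double-bonded to C1, C10 and C4 are neighbouring carbonyl carbons, and O9 links C4 back to C7. The right-hand side is two molecules: an open-chain alpha-oxoketene and carbon monoxide. Two bonds break, O9-C4 and C4-C10, and the ring is gone. C4 and O3 end up as the carbon monoxide, where C4-O3 rises to a triple bond. No new pair of atoms is joined. In the chain, O9-C7 rises to a double bond, C10-C1 rises to a double bond, and C1-C7 drops to a single bond. The changed group sits directly on C7 on both sides: a ring carbon on the left, the ketone carbon of the chain on the right. C7 is itself an atom whose bonds change, and it stands next to O9, one end of a broken bond. C4 and C10 lie further off.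

Either member's reaction energy is a difference between the separate, relaxed molecules of the two sides: right-hand side less left-hand side; neither the kind of energy nor the medium changes: each number is an electronic reaction energy in the gas phase; a difference of 1.0 kcal/mol or less is too close to call; above that, the lower reaction energy is the more negative or less positive one; at neither level is a structure relaxed again: reactants and products stand as optimised at B3LYP-D3(BJ)/def2-SVP.

The difluoromethyl member has a reaction energy of 10.0 kcal/mol at M06-2X/def2-TZVP, the dimethoxymethyl member one of 11.7 kcal/mol; the difluoromethyl member's reaction energy is the lower of the two, by 1.7 kcal/mol.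

At ωB97M-V/def2-TZVP, 9.9 kcal/mol is computed as the reaction energy of the difluoromethyl member, 11.4 kcal/mol as that of the dimethoxymethyl member; the difluoromethyl member's reaction energy is the lower of the two, by 1.5 kcal/mol.

On paper, the dimethoxymethyl member's reaction forwards and the difluoromethyl member's backwards add up to an exchange, whose energy is the dimethoxymethyl member's reaction energy less the difluoromethyl member's.

As the level changes, the difluoromethyl member's reaction energy shifts by -0.1 kcal/mol, the dimethoxymethyl member's by -0.3 kcal/mol; the difference between the two changes by 0.2 kcal/mol, from +1.7 kcal/mol to +1.5 kcal/mol.

In this class, where 391 pairs of 284 reactions are counted, this change of level shifts a reaction energy by 0.7 kcal/mol and the difference within a pair by 0.2 kcal/mol, median sizes; in eight pairs out of ten the difference changes by at most 0.8 kcal/mol; a lower member is named at M06-2X/def2-TZVP in 229 pairs; at ωB97M-V/def2-TZVP that member stays lower in 212, gives way in none, and the call is too close in 17; this pair was itself counted for the class.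

If a pair is a new one of this class, the difference at M06-2X/def2-TZVP serves as the estimate at ωB97M-V/def2-TZVP, to within 0.8 kcal/mol eight times out of ten; the ranking is kept in 212 of 229 ranked pairs; one reaction energy alone shifts by 0.7 kcal/mol in the median, at least double the 0.2 kcal/mol of a difference; the 0.8 kcal/mol reflects how the differences scatter, not how accurate either level is.

This pair: a change of 0.2 kcal/mol in the difference, within the 0.8 kcal/mol that covers eight pairs in ten; the ranking is the same both times: the difluoromethyl member lies lower at M06-2X/def2-TZVP and at ωB97M-V/def2-TZVP.

How often such an estimate holds was counted on some computed cases of the class; for further cases it may hold less often.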